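I begin with what sits on the reacting atoms in `CC(C)=[C:3]=[O:7].O=[C:8]=[CH:1]C(F)(F)F>>CC(C)=[C:3]1[O:7][C:8](=O)[C@H:1]1C(F)(F)F`. C3 has a neighbouring carbon that bears two methyl groups. O7 is doubly bonded to C3. On the other partner, C1 carries one hydrogen and the trifluoromethyl group. C8 is its neighbour and carries a doubly bonded oxygen of its own.

Now I compare the two sides. C1-C3 forms. C8-O7 forms. C1-C8 drops to a single bond, and C3-O7 drops to a single bond. C3 keeps its double bond to the carbon with the two methyl groups. C8 keeps its doubly bonded oxygen. The drawn product holds a ring of four atoms.

As drawn, from left to right, this step is a [2+2] cycloaddition of two ketenes to a 4-alkylidene beta-lactone (the diketene type).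

So I have my questions. How high is the barrier? From where do I count it? Does the number move when the method changes? Does it move when the medium changes? And where does the step end?

I need a convention before any number: barriers are counted from the separated molecules; unless something else is named they are given in electronic energy, in the gas phase, at ωB97M-V/def2-TZVP//B3LYP-D3(BJ)/def2-SVP. On that footing, the calculation gives a barrier in electronic energy above the separated molecules at ωB97M-V/def2-TZVP//B3LYP-D3(BJ)/def2-SVP in the gas phase that comes to 29.7 kcal/mol.

Now the zero. Two partners offer two starting points. Taking the other one, I arrive at a barrier in electronic energy above the complex of the two partners at ωB97M-V/def2-TZVP//B3LYP-D3(BJ)/def2-SVP in the gas phase that comes to 33.0 kcal/mol.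

I also want the distance between the two zeros, and I take it at the method of the geometries. Counted from the complex of the two partners the barrier in electronic energy at B3LYP-D3(BJ)/def2-SVP in the gas phase is 5.4 kcal/mol higher than counted from the separated molecules. Keep basis-set superposition in mind: with a double-zeta basis, partners that sit close use each other's basis functions, so the complex and the saddle point both come out a few kcal/mol too low relative to the separated molecules.

Next I hold the structures still and change only the method. Keeping the structures of the saddle point and of the minima on both sides as B3LYP-D3(BJ)/def2-SVP gave them, the barrier in electronic energy above the separated molecules in the gas phase is 23.7 kcal/mol at B3LYP-D3(BJ)/def2-SVP, 22.5 kcal/mol at B3LYP-D3(BJ)/6-31G(d), 28.3 kcal/mol at B3LYP-D3(BJ)/def2-TZVP, 26.9 kcal/mol at ωB97X-D/def2-SVP and 29.7 kcal/mol at ωB97M-V/def2-TZVP.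

I want each change on its own as well, measured against the method of the geometries. I start with the basis sets. In electronic energy in the gas phase, the change from B3LYP-D3(BJ)/def2-SVP to B3LYP-D3(BJ)/6-31G(d)//B3LYP-D3(BJ)/def2-SVP lowers the barrier, counted from the separated molecules, by 1.2 kcal/mol. In electronic energy in the gas phase, the change from B3LYP-D3(BJ)/def2-SVP to B3LYP-D3(BJ)/def2-TZVP//B3LYP-D3(BJ)/def2-SVP raises the barrier, counted from the separated molecules, by 4.6 kcal/mol.

Now I change the functional. In electronic energy in the gas phase, the change from B3LYP-D3(BJ)/def2-SVP to ωB97X-D/def2-SVP//B3LYP-D3(BJ)/def2-SVP raises the barrier, counted from the separated molecules, by 3.2 kcal/mol.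

The medium comes last. I take one solvent with two continuum models. Going from the gas phase to a conductor-like polarizable continuum model of acetonitrile at B3LYP-D3(BJ)/def2-SVP, in electronic energy, lowers the barrier, counted from the separated molecules, by 5.0 kcal/mol, and going from the gas phase to the SMD (solvation model based on density) continuum model of acetonitrile at B3LYP-D3(BJ)/def2-SVP, in electronic energy, lowers the barrier, counted from the separated molecules, by 4.8 kcal/mol.

The second solvent gets the same pair of models. Going from the gas phase to a conductor-like polarizable continuum model of toluene at B3LYP-D3(BJ)/def2-SVP, in electronic energy, lowers the barrier, counted from the separated molecules, by 2.5 kcal/mol, and going from the gas phase to the SMD (solvation model based on density) continuum model of toluene at B3LYP-D3(BJ)/def2-SVP, in electronic energy, lowers the barrier, counted from the separated molecules, by 1.4 kcal/mol.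

That leaves the end of the path, the ring with its two new bonds.

The step has a reaction energy in electronic energy between the minima at the two ends of the path at ωB97M-V/def2-TZVP//B3LYP-D3(BJ)/def2-SVP in the gas phase that comes to -28.9 kcal/mol.

I also note a reaction energy in electronic energy between the minima at the two ends of the path at B3LYP-D3(BJ)/def2-SVP in the gas phase that comes to -27.7 kcal/mol.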